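How far along its path does the saddle point of this step lie, and where does that stand among steps of its kind?

Start with the ring of atoms in which the bonds change, and read it off the reaction as drawn: `C[CH:3]=[N+:4]=[N-:8].C[C:7]#[C:2]c1ncco1>>C[C@@H:3]1[N:4]=[N:8][C:7](C)=[C:2]1c1ncco1`. The step drawn here, read from left to right, is a 1,3-dipolar cycloaddition of a diazo compound to an alkyne. The reacting atoms are C3, N4 and N8 of the one partner and C7 and C2 of the other, and at the saddle point these five form a ring.

Take the two molecules in turn. On the left stands diazoethane. C3 carries one hydrogen and one methyl group and is doubly bonded to N4, which bears a formal positive charge. N4 is doubly bonded to the terminal nitrogen N8, which bears a formal negative charge. Beside it stands an alkyne, with its triple bond running between C7 and C2. C7 carries a methyl group. C2 carries an oxazole ring, attached through the ring carbon that lies between the ring nitrogen and the ring oxygen.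

Now follow the atoms across the arrow. Two bonds form. C3-C2 joins the carbon end of the diazo unit to the alkyne carbon that bears the oxazole ring. N8-C7 joins the terminal nitrogen to the alkyne carbon that bears the methyl group. No bond breaks outright. C3-N4 drops to a single bond, and C2-C7 drops to a double bond. N4-N8 is drawn double on both sides of the arrow, and the formal charges on N4 and N8 are gone from the product as drawn. The product closes a ring that runs from C3 through N4, N8, C7 and C2 back to C3.

What does each reacting atom bear? C3 has a methyl group and the only hydrogen among these atoms. In the product it is a saturated carbon with four different neighbours: that hydrogen, that methyl group, N4 and C2. The product is drawn with one configuration at this centre. C7 keeps its methyl group and is now bonded to N8 as well. C2 keeps the oxazole ring and is now bonded to C3 as well. N4 and N8 carry no substituent at all.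

Counted from the complex of the two partners, the energies are electronic, at B3LYP-D3(BJ)/def2-SVP in the gas phase; how far a bond has come is measured by the share made of its change in Wiberg bond order from end to end of the path. The step has a barrier of 13.9 kcal/mol and a reaction energy of -53.7 kcal/mol. The saddle point has C3-C2 at 2.28 Å (bond order 0.27) and N8-C7 at 2.35 Å (bond order 0.23). The 252 steps of its class, computed alike, have a median of 26% for how far the two forming bonds have come at the saddle point, and eight of ten lie between 23% and 30%; here it is 24% on the mean: this step lies at the lower edge of that span, within a point of its end. Cut in two at their median reaction energy, -44.3 kcal/mol, these steps part so: the more downhill half has its saddle points at a median of 25%, the other half at 28%: in this class the bonds have come less far at the saddle points of the more downhill steps; this step is of the more downhill half. Three classes, computed alike and ordered by their median reaction energies, each with that median and, behind it, the median of how far the bonds have come at its saddle points: this step's class, 252 steps: -44.3 kcal/mol, 26%; a Wolff rearrangement, 104 steps: -23.2 kcal/mol, 40%; a loss of dihydrogen from a cyclohexa-1,4-diene to an arene, 92 steps: -2.5 kcal/mol, 48%. Within 4 points of the median of this step's class: there lie eight of ten or more of its steps, and so much a next step of the class has to allow for; less far the more downhill that next step is. At the more reliable ωB97M-V/def2-TZVP the median reaction energy for the Wolff rearrangement would be about -33 kcal/mol in place of -23.2 kcal/mol.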